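`O=CC[C:8](CC=O)=[O+:1][O-:3].[OH2:2]`

Start with what you can read off the left-hand side, at C8: this carbon bears two identical side chains, each a methylene group ending in an aldehyde group, and it is double-bonded to O1, which carries O3. Here is the reaction as drawn: `O=CC[C:8](CC=O)=[O+:1][O-:3].[OH2:2]>>O=CC[C:8](CC=O)([O:1][OH:3])[OH:2]`. The step drawn here, read from left to right, is an addition of the O-H bond of a single water or alcohol molecule across a carbonyl oxide, computed in the gas phase.

What are you looking at on each side? On the left you have two molecules. One is the carbonyl oxide, drawn with a formal positive charge on O1 and a formal negative charge on O3. The other is a single water molecule, in which O2 carries H2 and a second hydrogen. On the right you have one molecule, and it is drawn with no formal charges.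

Which bonds are new on the product side? You can find two: C8-O2 forms, joining the water oxygen to the central carbon, and O3-H2 forms at the end of the oxygen pair. Which bond is gone? O2-H2 breaks. C8-O1 drops to a single bond.

What sits at C8 on the right? You now find two oxygen groups on this one carbon: O2 with its remaining hydrogen is a hydroxy group, and O1, O3 and H2 make up a hydroperoxy group. C8 is bonded to three atoms on the left and to four on the right.

Each reaction energy is the difference between the separate, relaxed molecules of the two sides: what the product side has, less what the reactant side has; a single level serves throughout, B3LYP-D3(BJ)/def2-SVP in the gas phase, for geometries and harmonic frequencies too; throughout this class two molecules become one. In electronic energy the reaction energy is -49.7 kcal/mol, with zero-point energy -44.8 kcal/mol: this step's correction comes to +4.9 kcal/mol. The correction is a change in zero-point energy, the energy that every vibration keeps even at absolute zero: two molecules end as one, so free motion has turned into further vibrations, and the product side holds more zero-point energy. Taking every class together, over 22,029 computed steps in which two molecules become one, none larger than 28 non-hydrogen atoms, the median of the corrections is +4.5 kcal/mol and four in five fall between +3.4 kcal/mol and +5.6 kcal/mol; a step of an unknown class can go by this: add 4.5 kcal/mol to its electronic reaction energy, give or take 1.1 kcal/mol. That count is mostly of cycloadditions, though, and a whole class of any kind can lie outside its margin. In this one class 95 steps are counted: median correction +3.7 kcal/mol, four fifths of them between +2.9 kcal/mol and +4.9 kcal/mol; the step told here stands at the upper end of that range. To estimate the reaction energy with zero-point energy of a further step of this class, add 3.7 kcal/mol to its electronic reaction energy and allow 1.2 kcal/mol, as far as that range reaches from the median; both margins are on the correction between the two kinds of energy, neither on the level's own error. For this step the count of molecules alone leads to -45.2 kcal/mol, the calculation to -44.8 kcal/mol: a gap of 0.4 kcal/mol, inside the count's margin of 1.1 kcal/mol. With the class's median instead, -49.7 kcal/mol plus 3.7 kcal/mol makes -46.0 kcal/mol, 1.2 kcal/mol away from the computed -44.8 kcal/mol, inside the class's margin of 1.2 kcal/mol; on this step the rule by the count of molecules is the closer of the two.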